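Good, let us start at the reactant end of the path, before any bond has started to change. Here is the step as drawn: `COc1cccc([B@@H-:4](C)[N+:7](C)=[CH2:6])c1>>COc1cccc([B:4](C)[N:7](C)[CH3:6])c1`. As drawn, from left to right, this step is a hydride shift from boron to carbon in the Lewis adduct of a borane and an imine. The step starts from the Lewis adduct of the borane and the imine, and the B-N bond stays; the saddle point and the path are computed here for that adduct alone, in the gas phase.

Now read the left-hand structure with me. You have a boron atom, B4, joined to a methyl group, to an aryl ring that bears a methoxy group, to the hydrogen H4 and to the nitrogen N7. N7 carries a methyl group of its own and a double bond to the methylene carbon C6. Count the formal charges: minus on B4, plus on N7. Now take the right-hand structure. B4 is joined to its methyl group, the aryl ring and N7 and has no formal charge, N7 has no formal charge either, and C6 is a methyl carbon with the former H4 on it.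

You can check the change yourself: put your finger on H4 in each structure and note its neighbour. On the left that neighbour is B4, on the right it is C6. So the new bond is H4-C6, the bond that breaks is B4-H4, and C6-N7 drops to a single bond. The aryl ring, the methoxy group and the methyl groups on B4 and N7 are drawn alike on both sides. Two things stay open for the calculation: where the transition state lies, and the height of the barrier.

Two conventions come next. Unless something else is named, barriers are counted from the minimum at the reactant end of the path and given in electronic energy, in the gas phase, at B3LYP-D3(BJ)/def2-SVP. Also, the bond orders are of Wiberg's kind, in the IAO basis. The path has a single stage.

Keep your eye on B4-H4 and H4-C6 as we walk along the path. At 1% of the stretch of the path in which the bonds change, the electronic energy at B3LYP-D3(BJ)/def2-SVP in the gas phase is 27.0 kcal/mol above the minimum at the reactant end of the path, with H4-C6 at 2.17 Å (bond order 0.03), B4-H4 at 1.25 Å (0.87).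

Where does the transition state lie? The transition state lies at 24% of the stretch of the path in which the bonds change. Judged by how far the bond changes have come at the transition state, 15% on average (under 40% early, over 60% late), the transition state is early; the per cent of the stretch says where it lies on the way, which is another measure.

And how high is the barrier? The calculation gives a 29.0 kcal/mol barrier at B3LYP-D3(BJ)/def2-SVP in the gas phase, in electronic energy, above the minimum at the reactant end of the path, with a 28.8 kcal/mol barrier at ωB97M-V/def2-TZVP//B3LYP-D3(BJ)/def2-SVP in the gas phase, in electronic energy, above the minimum at the reactant end of the path beside it.

Stay with H4 now, and look once more at H4-C6 and B4-H4. At 52% of the stretch of the path in which the bonds change, the electronic energy at B3LYP-D3(BJ)/def2-SVP in the gas phase is 23.9 kcal/mol above the minimum at the reactant end of the path, with H4-C6 at 1.48 Å (bond order 0.40), B4-H4 at 1.38 Å (0.46).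

Note that at 52% of that stretch the path is not yet at its end: the energy there lies 57.1 kcal/mol above the minimum at the product end of the path. Across the step the calculation finds a -33.2 kcal/mol reaction energy at B3LYP-D3(BJ)/def2-SVP in the gas phase, in electronic energy, between the minima at the two ends of the path.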